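The bonds to be broken in `C[C@@H:7]1[O:5][C:4](=O)[CH2:6][CH:1]=[C:2]1c1ccc(Br)cc1>>C/[CH:7]=[C:2](/c1ccc(Br)cc1)[CH:1]=[CH2:6].O=[C:4]=[O:5]` are C6-C4 and C7-O5, and the bonds to be made up to double bonds are C6-C1, C2-C7 and O5-C4. As drawn, from left to right, this step is a retro-hetero-Diels-Alder loss of carbon dioxide from a 3,6-dihydro-2-pyranone to a diene. The starting material is a six-membered ring ester with one ring oxygen, O5. Going round the ring from that oxygen, O5 is joined to the carbonyl carbon C4, C4 to the methylene carbon C6, C6 to C1, C1 through the ring double bond to C2, C2 to C7, and C7 back to O5. C1 carries one hydrogen. C2 carries the para-bromophenyl group. C7 carries a methyl group and one hydrogen, and it is the one stereocentre of the molecule. C4 also carries the carbonyl oxygen outside the ring. The ring double bond lies between the two bonds to be cut: C1 and C2 stand between C6 and C7. C6-C4 breaks and C7-O5 breaks, which opens the ring and releases C4 with both its oxygens as carbon dioxide, where O5-C4 rises to a double bond. C6-C1 rises to a double bond, C2-C7 rises to a double bond, and C1-C2 drops to a single bond. The new diene ends in a terminal methylene at C6, and as drawn the methyl group and the para-bromophenyl group stand on opposite sides of the C2-C7 double bond, with the stereocentre at C7 gone. Gas phase, electronic energies, barriers from the reactant at its lowest located minimum; the geometries come from B3LYP-D3(BJ)/def2-SVP. From B3LYP-D3(BJ)/def2-SVP to B3LYP-D3(BJ)/def2-TZVP this step's barrier goes from 44.7 kcal/mol to 41.8 kcal/mol: by -2.9 kcal/mol. For that change the class's median is -2.9 kcal/mol over 476 steps computed alike; eight of ten lie between -3.5 kcal/mol and -2.3 kcal/mol; this step lies inside that span. A next step of this class computed alike: its barrier at B3LYP-D3(BJ)/def2-SVP plus the class's median, give or take 0.6 kcal/mol, is what to expect at B3LYP-D3(BJ)/def2-TZVP: it held in eight of ten or more of these steps. Tried on this step: 41.8 kcal/mol expected, 41.8 kcal/mol found at B3LYP-D3(BJ)/def2-TZVP: off by 0.0 kcal/mol, inside the allowance. This step's barrier is better taken from ωB97M-V/def2-TZVP, which on the same geometries gives 50.6 kcal/mol.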